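Bonds to make and break in `COC(=O)C[N:4]1CCCC1.[CH3:7][F:3]>>COC(=O)C[N+:4]1([CH3:7])CCCC1.[F-:3]`: N4-C7 forms, C7-F3 breaks. That is the whole list, two bonds in all, one of each kind. The step drawn here, read from left to right, is a Menshutkin reaction (an amine with an alkyl halide).

Left side. The amine `COC(=O)C[N:4]1CCCC1` is built on a saturated five-membered ring of one nitrogen and four carbons. N4 is that ring's nitrogen. Besides its two ring bonds it has one bond to a methylene carbon, and that methylene leads on to the methyl ester group. N4 bears no hydrogen. The partner `[CH3:7][F:3]` is a single carbon, C7, holding three hydrogens and F3. Convention for later: by bond order is meant the Wiberg bond order in the IAO basis.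

Right side. The cation `COC(=O)C[N+:4]1([CH3:7])CCCC1` keeps the same ring and the same methylene and ester arm. N4 now holds four carbons, C7 among them, and a formal positive charge. F3 stands alone as `[F-:3]`, with a formal negative charge. So a neutral pair on the left becomes a charged pair on the right. C7 carries its three hydrogens on both sides and trades F3 for N4. The ring bonds and the ester group stay as drawn. Everything below concerns C7, the one atom shared by both changing bonds.

The level is B3LYP-D3(BJ)/ma-def2-SVP (with p functions on hydrogen) in a conductor-like polarizable continuum model of acetonitrile and the energies are given in electronic energy, unless something else is named; a barrier is counted from the complex of the two partners; the geometries were optimised in that medium too.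

Start with the two distances at C7: N4-C7 and C7-F3. In the calculation, 25% into the stretch of the path in which the bonds change, the electronic energy at B3LYP-D3(BJ)/ma-def2-SVP (with p functions on hydrogen) in a conductor-like polarizable continuum model of acetonitrile stands at 14.3 kcal/mol above the complex of the two partners; N4-C7 is 2.22 Å long (bond order 0.21), C7-F3 is 1.66 Å long (0.62). Along the path the bonds change in one stage.

Where does the transition state lie? The calculation finds that the transition state lies at 46% of the stretch of the path in which the bonds change.

How high is the barrier at that point? The climb comes out as a barrier in electronic energy above the complex of the two partners at B3LYP-D3(BJ)/ma-def2-SVP (with p functions on hydrogen) in a conductor-like polarizable continuum model of acetonitrile that comes to 18.8 kcal/mol. Beside it stands a barrier in electronic energy above the complex of the two partners at ωB97M-V/def2-TZVP//B3LYP-D3(BJ)/ma-def2-SVP (with p functions on hydrogen) in a conductor-like polarizable continuum model of acetonitrile that comes to 24.0 kcal/mol.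

How far have the two changing bonds moved by then? The two forming and breaking bonds have made 49% of their change in bond order at the transition state, on average: by that measure (under 40% early, over 60% late) it is central; where it lies on the way, in per cent of the stretch, is another measure.

Then C7 once more, with N4 and F3 on its two bonds. On the computed path, 72% into the stretch of the path in which the bonds change, the electronic energy at B3LYP-D3(BJ)/ma-def2-SVP (with p functions on hydrogen) in a conductor-like polarizable continuum model of acetonitrile stands at 11.6 kcal/mol above the complex of the two partners; N4-C7 is 1.77 Å long (bond order 0.72), C7-F3 is 2.10 Å long (0.15). At 72% of that stretch the path is not yet at its end: the energy there lies 16.0 kcal/mol above the minimum at the product end of the path. The calculation gives a -4.4 kcal/mol reaction energy in electronic energy between the minima at the two ends of the path at B3LYP-D3(BJ)/ma-def2-SVP (with p functions on hydrogen) in a conductor-like polarizable continuum model of acetonitrile.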